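`COc1cccc(/[CH:1]=[S+:5]/[O-:3])c1.C[C:2]#[C:8]Br`

Five atoms make up the ring in which the bonds change: C1, S5 and O3 from one molecule, C2 and C8 from the other. The molecule that supplies three of them, `COc1cccc(/[CH:1]=[S+:5]/[O-:3])c1`, is a chain in which C1 is doubly bonded to S5 and S5 is singly bonded to O3, with a formal positive charge on S5 and a formal negative charge on O3. C1 carries one hydrogen and an aromatic ring, and that ring bears a methoxy group meta to C1. As drawn, the aromatic ring and O3 stand trans to each other across the double bond, and S5 carries no further group. The other molecule, `C[C:2]#[C:8]Br`, is an alkyne with a triple bond between C2 and C8; C2 carries a methyl group and C8 a bromine atom.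

The two ends of the three-atom chain add across the triple bond. C1-C2 forms between the carbon bearing the aromatic ring and the carbon bearing the methyl group. O3-C8 forms between the terminal oxygen and the carbon bearing the bromine. C1-S5 drops to a single bond, and C2-C8 drops to a double bond. S5 and O3 stay linked, and the drawn product has no formal charges on them.

The product, `COc1cccc([C@H:1]2[S:5][O:3][C:8](Br)=[C:2]2C)c1`, is a neutral five-membered ring of one sulfur, one oxygen and three carbon atoms. Going round it, the sequence is C1, S5, O3, C8, C2 and back to C1. C1 holds its hydrogen and the methoxy-bearing aromatic ring and is drawn with one defined configuration. C2 keeps the methyl group, C8 keeps the bromine atom and is now bonded to O3, and the double bond of the ring lies between these two carbons.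

A card of this reaction's class is counted over 39 reactions that we have computed ourselves, each with a path that joins its two ends; each is, as drawn, a 1,3-dipolar cycloaddition of a sulfine (a thiocarbonyl oxide) to an alkyne; all of them pair a thiocarbonyl S-oxide with an internal alkyne, and vary in the group trans to the oxygen on the thiocarbonyl S-oxide's hydrogen-bearing carbon and in the group on the triple bond across from the methyl group; the card was counted without this reaction, of which the same holds. At ωB97M-V/def2-TZVP//B3LYP-D3(BJ)/def2-SVP in the gas phase, all energies are electronic; a barrier counts from the separated molecules. The card's barriers have a median of 21.2 kcal/mol, which is the card's estimate for this reaction; eight of ten lie between 17.9 kcal/mol and 24.1 kcal/mol. Tried on its own members, each left out in turn, the median of the others misses the calculated barrier by 2.0 kcal/mol on the mean; 49% of these estimates lie within two kcal/mol. Calculated, this reaction's barrier is 20.8 kcal/mol. This barrier lies inside the span in which eight of ten of the card's barriers lie. The estimate missed by 0.4 kcal/mol, too high; that is smaller than the card's mean error of 2.0 kcal/mol. At the saddle point, for C1-C2 the card's middle eight tenths run from 2.16 Å to 2.31 Å; the median of all, 2.28 Å, is the estimate; the calculated length, 2.30 Å, lies 0.02 Å from it; for O3-C8 the card's middle eight tenths run from 2.09 Å to 2.28 Å; the median of all, 2.20 Å, is the estimate; the calculated length, 2.13 Å, lies 0.07 Å from it. Of the two forming bonds, estimate and calculation have the same one as the longer: C1-C2. The saddle point is early, judged by how far the bond changes have come.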